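`[CH2:1]=[NH+:9][CH2-:7].C[C:8](C)=[CH:3]C(F)(F)F>>C[C:8]1(C)[CH2:1][NH:9][CH2:7][C@@H:3]1C(F)(F)F`

`[CH2:1]=[NH+:9][CH2-:7].C[C:8](C)=[CH:3]OC(F)(F)F>>C[C:8]1(C)[CH2:1][NH:9][CH2:7][C@@H:3]1OC(F)(F)F`

One class holds both reactions shown: taken from left to right as drawn, either one is a 1,3-dipolar cycloaddition of an azomethine ylide to an alkene.

Both the trifluoromethyl member and the trifluoromethoxy member have the azomethine ylide on the left-hand side, a chain of C1, N9 and C7 with a formal plus charge on N9 and a formal minus charge on C7. C1 is joined to N9 by a double bond. The partner on that side in each member is an alkene with a C8-C3 double bond, and C8 carries two methyl groups. On the right-hand side of each reaction stands one neutral molecule with a saturated ring of five atoms: C8, C1, N9, C7 and C3. Two bonds are new there: C1-C8 forms and C7-C3 forms. C1-N9 drops to a single bond, and C8-C3 drops to a single bond. The formal charges on N9 and C7 are gone. The one group that is changed sits on C3, an atom whose bonds change, on the left-hand side and on the right-hand side. In the trifluoromethyl member it is the trifluoromethyl group, bonded to C3 through its carbon. In the trifluoromethoxy member it is the trifluoromethoxy group, bonded to C3 through its oxygen, and its carbon with the three fluorines stands next to that oxygen.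

Lower means further towards the negative; at 1.0 kcal/mol or less apart, two reaction energies are too close to call; the four reaction energies are electronic energies, computed at B3LYP-D3(BJ)/def2-SVP; structures are not part of the comparison: reactants and products are the gas-phase ones in both media; either member's reaction energy is a difference between the separate, relaxed molecules of the two sides: right-hand side less left-hand side.

In the gas phase the trifluoromethyl member shows a reaction energy of -66.8 kcal/mol, the trifluoromethoxy member one of -64.9 kcal/mol, so that the trifluoromethyl member lies 1.9 kcal/mol lower.

In a conductor-like polarizable continuum model of toluene, -65.3 kcal/mol is computed as the reaction energy of the trifluoromethyl member, -63.8 kcal/mol as that of the trifluoromethoxy member: a difference of 1.5 kcal/mol, and the trifluoromethyl member lies lower.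

Run the trifluoromethoxy member's reaction forwards and the trifluoromethyl member's backwards, on paper: the energy of that exchange is the trifluoromethoxy member's reaction energy less the trifluoromethyl member's.

The shifts from the gas phase to the conductor-like model of toluene are +1.5 kcal/mol (the trifluoromethyl member) and +1.1 kcal/mol (the trifluoromethoxy member); the difference was +1.9 kcal/mol and becomes +1.5 kcal/mol: a change of 0.4 kcal/mol.

The count for this class covers 381 pairs built from 354 reactions: this change of medium shifts a reaction energy by 2.3 kcal/mol and the difference within a pair by 0.3 kcal/mol, median sizes; in eight pairs out of ten the difference changes by at most 0.5 kcal/mol; a lower member is named in the gas phase in 298 pairs; in the conductor-like model of toluene that member stays lower in 288, gives way in none, and the call is too close in 10; this pair was itself counted.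

Given a further pair from this class, estimate the difference in the conductor-like model of toluene by the one in the gas phase; eight times out of ten the two lie within 0.5 kcal/mol; in 288 of the 298 ranked pairs the lower member stays the same; for a single reaction energy the median shift is 2.3 kcal/mol, two times the difference's 0.3 kcal/mol or more; the counts compare one setting with the other and give no verdict on the continuum model.

This pair's own difference changes by 0.4 kcal/mol between the two settings, within the rule's 0.5 kcal/mol; in the gas phase as in the conductor-like model of toluene, the lower reaction energy belongs to the trifluoromethyl member.

How often such an estimate holds was counted on some computed cases of the class; for further cases it may hold less often.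

With the geometries unchanged, a better level, ωB97M-V/def2-TZVP, gives gas-phase reaction energies of -73.4 kcal/mol for the trifluoromethyl member and -72.9 kcal/mol for the trifluoromethoxy member. By those values the two reaction energies are too close to rank. In toluene, by the same solvent shifts as above, they become -71.9 kcal/mol for the trifluoromethyl member and -71.8 kcal/mol for the trifluoromethoxy member, so there the two reaction energies are too close to rank.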